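`CC(C)(C)[C@@H:5]1[CH:9]=[CH:1][CH2:6][N:8]=[N:7]1`

A tert-butyl group and one hydrogen sit on C5, C6 is a plain methylene, and each of these two carbons is bonded to one nitrogen of the azo unit; the reaction as drawn is `CC(C)(C)[C@@H:5]1[CH:9]=[CH:1][CH2:6][N:8]=[N:7]1>>CC(C)(C)/[CH:5]=[CH:9]\[CH:1]=[CH2:6].[N:8]#[N:7]`.

Read the ring of the reactant once around: C5, C9, C1, C6, N8, N7 and back to C5, six members in all. C5 is bonded to N7, C6 is bonded to N8, and a double bond joins N7 and N8. C9 and C1 carry the one carbon-carbon double bond of the ring, and each of them has one hydrogen. C9 is the neighbour of C5 and C1 is the neighbour of C6, so the carbon-carbon double bond lies opposite the azo unit in the ring. C5 is the one stereocentre of the reactant.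

The right-hand side holds two molecules: a chain of four carbons, C5, C9, C1 and C6, with the tert-butyl group still on C5, and molecular nitrogen made of N7 and N8. Now go through the bonds. C5-N7 breaks and C6-N8 breaks, so the ring opens and both nitrogens leave as one molecule. No bond forms between atoms that were unbonded; each other change is one of bond order. C5-C9 rises to a double bond, C1-C6 rises to a double bond, C9-C1 drops to a single bond, and N8-N7 rises to a triple bond. In the drawn diene the tert-butyl group and C1 are cis across C5-C9, and C6 is the methylene end. No hydrogen moves: C5, C9 and C1 keep one each and C6 keeps two. All of this happens in one step as drawn. How high is the saddle point between this ring and the two products?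

Each number in a solvent rests on single points at the gas-phase geometries, in electronic energy at B3LYP-D3(BJ)/def2-SVP, and is set against the gas phase; the barrier is counted from the minimum at the reactant end of the path; up to 0.5 kcal/mol counts as about the same.

The calculation finds a barrier of 16.4 kcal/mol in the gas phase.

Acetonitrile raises the barrier by 2.2 kcal/mol in the conductor-like model and raises it by 3.0 kcal/mol in SMD.

Toluene raises the barrier by 1.2 kcal/mol in the conductor-like model and raises it by 1.7 kcal/mol in SMD.

In the conductor-like model the barrier comes out 1.0 kcal/mol higher in acetonitrile than in toluene.

Charges are IAO charges.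

The labelled atoms are the ring carbons C5, C9, C1 and C6 and the azo nitrogens N7 and N8; at them C5-N7 and C6-N8 break, C5-C9 and C1-C6 rise to double bonds, N8-N7 rises to a triple bond, and C9-C1 drops to a single bond.

Signs aside, the labelled atoms bear about as much charge at the transition state as at the reactant end of the path: within 0.10 e.

Take the 8,461 steps computed alike whose labelled atoms bear about as much charge, signs aside, at the transition state, within 0.10 e: in every 100 of them acetonitrile in the conductor-like model lowers the barrier in 54, leaves it about the same in 33 and raises it in 13; this step is among the 13 with the higher barrier; in SMD acetonitrile raises this step's barrier.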